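`CC(=O)OCC[C:6]#[CH:3].C1CO[BH:8]O1`

C3-B8 and C6-H8 have to be made and B8-H8 has to be broken in `CC(=O)OCC[C:6]#[CH:3].C1CO[BH:8]O1>>CC(=O)OCC/[CH:6]=[CH:3]/[B:8]1OCCO1`. The step drawn here, read from left to right, is a hydroboration of an alkyne by a free monomeric borane, boron and hydrogen adding to one side over four centres.

Trust nothing yet except the drawing, and read it atom by atom. C3 is the terminal carbon of the alkyne and carries one hydrogen. C6 is its internal partner, joined to a two-carbon chain that ends in the oxygen of an ester group. The borane is a five-membered ring of one boron, two oxygens and two carbons. Its boron is B8, and the hydrogen on it is H8. On the right of the arrow, C3 carries the boron ring, and C6 carries the former H8 and the chain. C3-C6 is drawn triple on the left and double on the right. Note the assignment of partners: H8 goes to C6, the carbon that bears the chain, and B8 goes to C3, the carbon that bears a hydrogen. The atoms of the ester group carry no labels in the drawing.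

A sceptic wants the terms fixed. Energies are given in electronic energy at B3LYP-D3(BJ)/def2-SVP in the gas phase and a barrier is counted from the complex of the two partners, unless something else is named. By bond order is meant the Wiberg bond order in the IAO basis.

How far does B8 stand from C3 on the way up, how far is H8 from C6, and how firmly does B8 still hold H8? Once 25% of the stretch of the path in which the bonds change lies behind, the electronic energy at B3LYP-D3(BJ)/def2-SVP in the gas phase has come to 30.8 kcal/mol above the complex of the two partners; C3-B8 measures 1.96 Å (bond order 0.33), C6-H8 measures 2.07 Å (0.02), B8-H8 measures 1.21 Å (0.87).

Where on that stretch does the transition state lie? The transition state is reached at 41% of the stretch of the path in which the bonds change.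

How high does that saddle stand above the two partners? The climb to it comes out as a 38.9 kcal/mol barrier in electronic energy above the complex of the two partners at B3LYP-D3(BJ)/def2-SVP in the gas phase. Beside it stands a 38.7 kcal/mol barrier in electronic energy above the complex of the two partners at ωB97M-V/def2-TZVP//B3LYP-D3(BJ)/def2-SVP in the gas phase.

And how far have the bond changes come at that saddle? Judged by how far the bond changes have come at the transition state, 35% on average (under 40% early, over 60% late), the transition state is early; the per cent of the stretch says where it lies on the way, which is another measure. The path runs in one stage.

Past the saddle, how much still ties H8 to B8, and what have C3-B8 and C6-H8 become? Once 97% of the stretch of the path in which the bonds change lies behind, the electronic energy at B3LYP-D3(BJ)/def2-SVP in the gas phase has come to 8.7 kcal/mol below the complex of the two partners; C3-B8 measures 1.53 Å (bond order 0.96), C6-H8 measures 1.11 Å (0.88), B8-H8 measures 1.97 Å (0.04). A caution: the point at 97% of that stretch is not the path's end: its energy stands 34.6 kcal/mol above the minimum at the product end of the path. The calculation gives a -43.3 kcal/mol reaction energy in electronic energy between the minima at the two ends of the path at B3LYP-D3(BJ)/def2-SVP in the gas phase.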